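`O=C1[C@@H]([S@+:1](CCc2ccccc2)[O-:7])[C@@H](c2ccc([O-])cc2)N1c1ccc(F)cc1.c1(ccc(cc1)[CH2:3][Br:2])F`

Let us begin with two bonds, O7-C3 and C3-Br2, and look at them in the drawn reaction: `O=C1[C@@H]([S@+:1](CCc2ccccc2)[O-:7])[C@@H](c2ccc([O-])cc2)N1c1ccc(F)cc1.c1(ccc(cc1)[CH2:3][Br:2])F>>O=C1[C@@H]([S@+:1](CCc2ccccc2)[O:7][CH2:3]c2ccc(F)cc2)[C@@H](c2ccc([O-])cc2)N1c1ccc(F)cc1.[Br-:2]`. O7-C3 forms and C3-Br2 breaks. What happens here is a substitution of halide by an anion. Call the molecule with S1 the substrate; the other reactant is the fluorobenzyl bromide.

What sits on the reacting atoms? C3 is a methylene carbon, and it carries Br2 and a benzene ring with a fluorine para to it. O7 bears a formal negative charge and is bonded to S1, which bears a formal positive charge. S1 also carries a two-carbon chain with a phenyl ring on it, and a carbon of a ring in the substrate.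

Look at that ring for a moment. It has four atoms: a carbonyl carbon, a nitrogen and two further carbons. The substrate has a second oxygen with a formal negative charge, on a benzene ring, and that oxygen bears the same formal charge in the product.

So what do you need to ask? How long are O7-C3 and C3-Br2 at the transition state? What angle do O7, C3 and Br2 make there? And what is the barrier?

Take the reactants: the computation shows C3-Br2 measuring 1.97 Å at the path's reactant end. Now the saddle point, which shows an O7-C3 distance of 1.85 Å and C3-Br2 at 2.68 Å in the transition state. In the product you find an O7-C3 length of 1.46 Å at the path's product end.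

What shape do the three atoms make? The computed structure has an angle O7-C3-Br2 of 164° at the transition state.

How do the bonds look in terms of bond order? Note that charges and Wiberg bond orders are from GFN2-xTB. The transition state has O7-C3 with a bond order of 0.41 at the transition state and C3-Br2 with a bond order of 0.37. And the other bond at O7? There you read S1-O7 with a bond order of 1.49.

Which partner gives electrons? In the calculation, the substrate has given up charge at the saddle point, and the fluorobenzyl bromide has taken up charge at the transition state.

Now for the energy. The source of both geometries and energies is OrbMol v2, which is a neural network potential. Note that the zero is the two partners' complex, with gas-phase free energy (298 K and 1 atm, low modes treated after Grimme), unless said otherwise. How high is it, then? The calculation finds a barrier of 26.9 kcal/mol. The barrier rests on one initial conformer. The potential approximates ωB97M-V/def2-TZVPD.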